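The question is how the chair path and the boat path of the rearrangement of `CO[C:1](=[CH2:3])[O:6][CH2:4]/[CH:7]=[CH:2]/c1ccc([N+](=O)[O-])cc1` compare.

In this structure C1 carries a methoxy group and is doubly bonded to the methylene end C3. C1 is also bonded to O6, and O6 to the methylene carbon C4. C4 is joined to C7, C7 is doubly bonded to C2, and C2 bears the para-nitrophenyl ring. The six reacting atoms run C3, C1, O6, C4, C7, C2, and the ring closes between C2 and C3. The reaction as drawn is `CO[C:1](=[CH2:3])[O:6][CH2:4]/[CH:7]=[CH:2]/c1ccc([N+](=O)[O-])cc1>>CO[C:1]([CH2:3][C@@H:2](c1ccc([N+](=O)[O-])cc1)[CH:7]=[CH2:4])=[O:6]`. On both paths C3-C2 forms and O6-C4 breaks, while C1-O6 and C4-C7 each rise to a double bond and C3-C1 and C7-C2 each drop to a single bond. The bonds do not tell the paths apart, only the name of the shape: chair on one, boat on the other. The two products are drawn as mirror images, `C=C[C@@H](CC(=O)OC)c1ccc([N+](=O)[O-])cc1` from the chair path and `C=C[C@H](CC(=O)OC)c1ccc([N+](=O)[O-])cc1` from the boat path, but the hand drawn is arbitrary: the reactant is achiral, so each path gives both enantiomers.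

The forecaster reasoned that the chair would keep the two developing partial bonds staggered and the terminal substituents apart. It thought that the boat would force the two allylic fragments to eclipse. The forecaster argued that the aryl group on C2 would project pseudo-equatorially in the chair. It expected that in the boat the same group would meet the methoxy group on C1. The forecaster reasoned that the nitro group and the methoxy group would act alike on both paths. The forecaster expected that the chair path would have the lower barrier, and it guessed a definite size for the gap.

Unless something else is named, barriers are counted from the reactant at its lowest located minimum and given in electronic energy, in the gas phase, at ωB97M-V/def2-TZVP//B3LYP-D3(BJ)/def2-SVP. On the order of the two barriers, the blind forecast that the chair path would have the lower barrier holds: the barrier in electronic energy above the reactant at its lowest located minimum at ωB97M-V/def2-TZVP//B3LYP-D3(BJ)/def2-SVP in the gas phase on the chair path, 24.5 kcal/mol, is lower than that on the boat path, 25.8 kcal/mol. The blind forecast of 4.0 kcal/mol for the gap by which the chair path would lie below the other, both barriers taken in electronic energy above the reactant at its lowest located minimum at ωB97M-V/def2-TZVP//B3LYP-D3(BJ)/def2-SVP in the gas phase, came out 2.7 kcal/mol too large.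

Now the two saddle points, where bond orders are Wiberg bond orders in the IAO basis, at B3LYP-D3(BJ)/def2-SVP. Start with what the paths share: the transition state is early in both paths, and the two paths are about the same in the O6-C4 distance and the mean share of their change in bond order that the two forming and breaking bonds have made, all at the transition state.

Next come the details of each structure. The chair saddle point has 2.50 Å for C3-C2 and 1.90 Å for O6-C4 at the chair transition state, with a synchronicity of 0.64 at the chair transition state. The boat saddle point has 2.58 Å for C3-C2 and 1.91 Å for O6-C4 at the boat transition state, with a synchronicity of 0.58 at the boat transition state.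

How far has each drawn bond come on each path? At the chair transition state, O6-C4 is further along than C3-C2. Likewise, at the boat transition state, C3-C2 is less advanced than O6-C4.

Now the verdict on the pair. The barrier in electronic energy above the reactant at its lowest located minimum at ωB97M-V/def2-TZVP//B3LYP-D3(BJ)/def2-SVP in the gas phase of the chair path lies 1.3 kcal/mol below that of the boat path, and the chair path is favoured over the boat path, of the paths computed. The two products can be set beside each other as well: the reaction energy in electronic energy between the reactant and the product, each at its lowest located minimum at ωB97M-V/def2-TZVP//B3LYP-D3(BJ)/def2-SVP in the gas phase on the boat path, -34.0 kcal/mol, and that on the chair path, -34.0 kcal/mol, are about the same. A second pair of barriers comes from the method used for the geometries: the barrier in electronic energy above the reactant at its lowest located minimum at B3LYP-D3(BJ)/def2-SVP in the gas phase on the boat path, 20.2 kcal/mol, and that on the chair path, 19.2 kcal/mol, are about the same.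

What remains is the contrast between the two saddle points. On the balance between the two drawn bonds, the synchronicity at the boat transition state, 0.58, is smaller than that at the chair transition state, 0.64. On the forming bond, C3-C2 at the chair transition state, 2.50 Å, is shorter than that bond at the boat transition state, 2.58 Å.

Does the barrier go with the C3-C2 distance at the transition state?

In this pair the lower barrier in electronic energy above the reactant at its lowest located minimum at ωB97M-V/def2-TZVP//B3LYP-D3(BJ)/def2-SVP in the gas phase goes with the shorter C3-C2 distance at the transition state.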